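`COC(=O)[C:2](C#N)=[N+:1]=[N-:4].Br[C:3]#[CH:6]`

The bonds to make are C2-C3 and N4-C6, in `COC(=O)[C:2](C#N)=[N+:1]=[N-:4].Br[C:3]#[CH:6]>>COC(=O)[C@@:2]1(C#N)[N:1]=[N:4][CH:6]=[C:3]1Br`. The step drawn here, read from left to right, is a 1,3-dipolar cycloaddition of a diazo compound to an alkyne. Note to self on the left side: the diazo compound has C2 carrying a methyl ester group and a cyano group, with N1 bonded to C2 and N4 at the open end of the chain. As drawn, N1 has the formal plus and N4 the formal minus. The alkyne is bromoacetylene: C3 holds the bromine, C6 holds the hydrogen. Pairing of the ends: C2 bonds to the bromine-bearing C3, and N4 bonds to the hydrogen-bearing C6. C2-N1 drops to a single bond, and C3-C6, triple in the alkyne, is a double bond in the product. The product ring has five atoms: C2, N1, N4, C6 and C3. Neither N1 nor N4 carries a formal charge there. C2 ends up with four different substituents (the ester group, the cyano group, N1 and C3), so it is a stereocentre, drawn with one configuration. A barrier is counted from the separated molecules; the level is B3LYP-D3(BJ)/def2-SVP throughout, and the kind of energy is electronic; the geometries are those optimised in the gas phase, and a solvent model enters by single-point energies on them. In the gas phase this step's barrier is 16.7 kcal/mol; in a conductor-like polarizable continuum model of toluene it is 18.0 kcal/mol; the shift with the change of medium is +1.3 kcal/mol. Taking the 739 counted steps of the class together, this change of medium moves the barrier by +1.0 kcal/mol in the median; +0.1 kcal/mol to +1.7 kcal/mol covers eight of ten steps; this step is one of the counted; it lies within that span. For a further step that belongs to this class, add 1.0 kcal/mol to the value in the gas phase, and the result estimates that step's barrier in the conductor-like model of toluene; the margin that goes with the estimate is 0.9 kcal/mol, the farthest that the span runs from its median; the margin is on the shift alone, not on how true the continuum model is; at 0.9 kcal/mol the margin is over half of the median's 1.0 kcal/mol: the rule says which way the barrier shifts rather than how far. With this step's own numbers the rule reads 16.7 kcal/mol plus 1.0 kcal/mol, or 17.7 kcal/mol; in the conductor-like model of toluene the calculation finds 18.0 kcal/mol; the two lie 0.3 kcal/mol apart, inside the margin; had nothing been added, 1.3 kcal/mol would lie between the two.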